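`N#C[C:5]1=[CH:7][C@@H:1]2[CH2:4][CH2:11][C@H:10]1[C:6](C(F)(F)F)=[C:8]2[N+](=O)[O-]`

Two bonds have to break, C1-C4 and C10-C11, in this step: `N#C[C:5]1=[CH:7][C@@H:1]2[CH2:4][CH2:11][C@H:10]1[C:6](C(F)(F)F)=[C:8]2[N+](=O)[O-]>>N#C[c:5]1[cH:10][c:6](C(F)(F)F)[c:8]([N+](=O)[O-])[cH:1][cH:7]1.[CH2:11]=[CH2:4]`. The step drawn here, read from left to right, is a retro-Diels-Alder loss of an alkene from a bicyclooctadiene to an arene. The reactant `N#C[C:5]1=[CH:7][C@@H:1]2[CH2:4][CH2:11][C@H:10]1[C:6](C(F)(F)F)=[C:8]2[N+](=O)[O-]` has two ring-junction carbons, C1 and C10, each bearing one hydrogen and each a stereocentre, linked by three two-carbon bridges. One bridge is the saturated C4-C11 unit, with a methylene carbon at each end; the other two are the double bonds C7-C5 and C6-C8. The double bond C7-C5 carries the cyano group on C5 and a hydrogen on C7, and the double bond C6-C8 carries the trifluoromethyl group on C6 and the nitro group on C8. Breaking C1-C4 and C10-C11 takes the saturated bridge out of the molecule as a separate two-carbon piece. C4-C11 rises to a double bond, and that second product is ethene, `C=C`, with two hydrogens on each carbon. The six remaining carbons, C1, C7, C5, C10, C6 and C8, already make up a six-membered ring in the reactant, and in the other product `N#C[c:5]1[cH:7][cH:1][c:8]([N+](=O)[O-])[c:6](C(F)(F)F)[cH:10]1` that ring is a benzene ring. C1-C7, C1-C8, C5-C10 and C10-C6, single bonds on the reactant side, are ring bonds of the arene on the product side, as are C7-C5 and C6-C8. The two stereocentres are gone in the arene, where C1 and C10 are ring carbons bearing hydrogen. There the cyano group on C5 stands opposite the nitro group on C8 across the ring. In this class one molecule becomes two; the geometries, the harmonic frequencies and the energies all come from one level, B3LYP-D3(BJ)/def2-SVP in the gas phase; both reaction energies are differences between the separate, relaxed molecules of the two sides, product side less reactant side. This step's reaction energy: 5.3 kcal/mol in electronic energy, 0.4 kcal/mol with zero-point energy; the correction is -4.9 kcal/mol. Splitting one molecule into two turns some vibrations into free motion; each vibration holds zero-point energy even at absolute zero, and the product side carries less of that energy. Leaving the class aside and counting all 8,144 computed steps in which one molecule becomes two, none larger than 24 non-hydrogen atoms, the median of the corrections is -3.8 kcal/mol and four in five fall between -5.0 kcal/mol and -2.4 kcal/mol; for any such step of a class not counted here: take 3.8 kcal/mol off its electronic reaction energy; margin 1.4 kcal/mol. Set apart as this class, 149 counted steps show a median correction of -4.4 kcal/mol, with -4.9 kcal/mol to -3.6 kcal/mol for four in five; this step's own correction lies at the lower end of that range. For a further step of the class: take 4.4 kcal/mol off its electronic reaction energy to obtain the one with zero-point energy; margin 0.8 kcal/mol, that range's farthest reach from its median; the margins told here describe the correction's spread, not the reaction energy's accuracy. The coarser rule, worked on this step, gives 1.5 kcal/mol where the calculation has 0.4 kcal/mol: 1.1 kcal/mol apart, inside the coarser rule's margin of 1.4 kcal/mol. By the class's median, 5.3 kcal/mol less 4.4 kcal/mol, the estimate for this step is 0.9 kcal/mol: a gap of 0.5 kcal/mol to the computed 0.4 kcal/mol, inside the class's margin of 0.8 kcal/mol; of the two the class's rule lands nearer.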